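`CC[N:9]=[N+:6]=[N-:3].N#C[C:7](C#N)=[CH2:4]`

Same in both reactions: the alkene partner `[CH2:4]=[C:7](C#N)C#N`, with two cyano groups on C7 and a bare methylene end at C4, and the chain of three nitrogens N9, N6, N3, with the formal plus on N6 and the formal minus on N3. The same two bonds form as well, N9-C7 and N3-C4, and the drawn product has a five-membered ring. For the ethyl member that reads `CC[N:9]=[N+:6]=[N-:3].N#C[C:7](C#N)=[CH2:4]>>CC[N:9]1[N:6]=[N:3][CH2:4][C:7]1(C#N)C#N`, and for the vinyl member `C=C[N:9]=[N+:6]=[N-:3].N#C[C:7](C#N)=[CH2:4]>>C=C[N:9]1[N:6]=[N:3][CH2:4][C:7]1(C#N)C#N`. Reading across the arrow, N9-N6 drops to a single bond and C7-C4 drops to a single bond. C7 keeps both cyano groups and C4 ends up as a ring methylene.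

The one change is the group on N9: ethyl in `CC[N:9]=[N+:6]=[N-:3]`, vinyl in `C=C[N:9]=[N+:6]=[N-:3]`. In the ethyl group the carbon on N9 is saturated; in the vinyl group that carbon is part of a carbon-carbon double bond. The varied group sits directly on N9, and N9 is one of the atoms that takes a new bond. Nothing further off is touched.

Open questions for myself. What does swapping ethyl for vinyl do to the barrier? Does the swap show up at N9-C7, right beside the group, or also at N3-C4, at the other end of the chain? Where does the step end in each case?

Conventions, to keep straight: unless something else is named, an energy here is an electronic energy at ωB97M-V/def2-TZVP on geometries from B3LYP-D3(BJ)/def2-SVP in the gas phase and a barrier is counted from the separated molecules. Now the swap itself. Going from the ethyl member to the vinyl member raises the barrier in electronic energy above the separated molecules at ωB97M-V/def2-TZVP//B3LYP-D3(BJ)/def2-SVP in the gas phase by 3.7 kcal/mol, from 15.9 kcal/mol to 19.6 kcal/mol.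

On to the transition states, with one more convention: the bond orders are of Wiberg's kind, in the IAO basis and the charges are IAO charges, at B3LYP-D3(BJ)/def2-SVP. In both members the reacting atoms form a ring of five atoms. The transition state is early in both members.

Start with N9-C7, the bond on the atom carrying the group. N9-C7 at the transition state of the vinyl member, 2.31 Å, is longer than that bond at the transition state of the ethyl member, 2.26 Å. Then N3-C4 at the other end of the chain, along with the charges on the atoms of the two new bonds. The two members are about the same in the N3-C4 distance, the charge on N9, the charge on C7 and the charge on C4, all at the transition state. One atom remains to check, the end nitrogen N3. The charge on N3 at the transition state of the vinyl member, -0.12 e, is more positive than that at the transition state of the ethyl member, -0.15 e.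

Inside each member, which of the two new bonds has come further? At the transition state of the ethyl member, N3-C4 is further along than N9-C7, with 2.26 Å for N9-C7 and 1.89 Å for N3-C4 at the transition state of the ethyl member. At the transition state of the vinyl member, N3-C4 is further along than N9-C7, with 2.31 Å for N9-C7 and 1.88 Å for N3-C4 at the transition state of the vinyl member.

Where does the step end? The reaction energy in electronic energy between the separate, relaxed molecules of the two sides at ωB97M-V/def2-TZVP//B3LYP-D3(BJ)/def2-SVP in the gas phase for the vinyl member, -22.4 kcal/mol, is higher than that for the ethyl member, -24.1 kcal/mol.

One more pair of barriers to keep next to the first, straight from the geometry calculations. The barrier in electronic energy above the separated molecules at B3LYP-D3(BJ)/def2-SVP in the gas phase for the ethyl member, 9.8 kcal/mol, is lower than that for the vinyl member, 12.6 kcal/mol.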